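Both paths start from the same two molecules, `[CH:2]#[N+:8][NH-:4]` and `C1COC(C[C:9]#[CH:1])O1`. The molecule with the nitrogen atoms is a chain of three heavy atoms: C2 is joined by a triple bond to N8, which carries a formal positive charge, and N8 is joined to N4, which carries a formal negative charge. The other molecule ends in a triple bond between C9 and C1: C1 is the terminal carbon, and C9 bears a methylene link to a five-membered ring that holds two oxygen atoms. Each path forms two bonds between the ends of the chain and the carbons of the triple bond, and each closes a five-membered ring of C2, N8, N4, C1 and C9, in which C2-N8, N8-N4 and C1-C9 stay as ring bonds. In both products N4 keeps its hydrogen and C9 keeps the side chain.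

The chain can meet the triple bond in two orientations, and these make the fork. One is drawn as `[CH:2]#[N+:8][NH-:4].C1COC(C[C:9]#[CH:1])O1>>C1COC(C[c:9]2[nH:4][n:8][cH:2][cH:1]2)O1`: C2-C1 and N4-C9 form, and the product is `[cH:2]1[cH:1][c:9](CC2OCCO2)[nH:4][n:8]1`, with C9 bonded to N4. This is the substituted carbon at nitrogen path. The other is drawn as `[CH:2]#[N+:8][NH-:4].C1COC(C[C:9]#[CH:1])O1>>C1COC(C[c:9]2[cH:2][n:8][nH:4][cH:1]2)O1`: C2-C9 and N4-C1 form, and the product is `[cH:2]1[n:8][nH:4][cH:1][c:9]1CC1OCCO1`, with C9 bonded to C2. This is the substituted carbon at carbon path. How far has each new bond come at each transition state? How high is each barrier, and what sets the two saddle points apart?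

At each transition state the reacting atoms form a ring of five atoms. By bond order is meant the Wiberg bond order in the IAO basis, by charge the IAO charge, at B3LYP-D3(BJ)/def2-SVP. Take the orientation that joins C2 to C1 and N4 to C9. There, C2-C1 has made 18% of its change in bond order at the transition state of the substituted carbon at nitrogen path, and N4-C9 has made 14% of its change in bond order. Turn to the orientation that joins C2 to C9 and N4 to C1. Here, C2-C9 has made 18% of its change in bond order at the transition state of the substituted carbon at carbon path, and N4-C1 has made 16% of its change in bond order.

Now the energies. Unless something else is named, an energy here is an electronic energy at ωB97M-V/def2-TZVP on geometries from B3LYP-D3(BJ)/def2-SVP in the gas phase and a barrier is counted from the separated molecules. Set side by side, from the substituted carbon at nitrogen path to the substituted carbon at carbon path the barrier in electronic energy above the separated molecules at ωB97M-V/def2-TZVP//B3LYP-D3(BJ)/def2-SVP in the gas phase goes down by 1.5 kcal/mol, from 9.9 kcal/mol to 8.4 kcal/mol. The substituted carbon at carbon path is favoured over the substituted carbon at nitrogen path, of the paths computed.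

What separates the two saddle points? As for their place along the reaction, the transition state is early in both paths. For the pair C2-C9 and N4-C1, the optimised structure adds that C2-C9 and N4-C1 are about equally far along at the transition state of the substituted carbon at carbon path. At the ends of the chain, the two paths are about the same in the charge on C2 and the charge on N4, all at the transition state. The alkyne carbons carry charges of their own: one saddle point shows C1 with a charge of -0.25 e at the transition state of the substituted carbon at nitrogen path beside C9 with a charge of -0.01 e. The other shows C1 with a charge of -0.21 e at the transition state of the substituted carbon at carbon path beside C9 with a charge of -0.06 e.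

Past the saddle points stand the two ring products, and the reaction energy in electronic energy between the separate, relaxed molecules of the two sides at ωB97M-V/def2-TZVP//B3LYP-D3(BJ)/def2-SVP in the gas phase on the substituted carbon at nitrogen path, -114.0 kcal/mol, is lower than that on the substituted carbon at carbon path, -111.6 kcal/mol. A second pair of barriers stands beside the pair already given: the barrier in electronic energy above the separated molecules at B3LYP-D3(BJ)/def2-SVP in the gas phase on the substituted carbon at carbon path, 5.0 kcal/mol, is lower than that on the substituted carbon at nitrogen path, 7.0 kcal/mol.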